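Study notes on one step, starting with the groups at the reacting atoms, straight off the drawing: `Br[C:1]#[N+:2][O-:5].C/[CH:3]=[N:4]/c1ccc(Cl)cc1>>C[C@H:3]1[O:5][N:2]=[C:1](Br)[N:4]1c1ccc(Cl)cc1`.

The step drawn here, read from left to right, is a 1,3-dipolar cycloaddition of a nitrile oxide to an imine.

In the nitrile oxide, a bromine stands on C1, C1 is triply bonded to N2, and N2 carries O5, with a formal plus on N2 and a formal minus on O5. In the imine, C3 bears a methyl group and one hydrogen and is double-bonded to N4, and N4 bears a para-chlorophenyl ring. The product is a single neutral molecule, and it holds a ring of five atoms, running C3, O5, N2, C1, N4. Two bonds form: C1-N4 and O5-C3. No drawn bond is lost. N4-C3 drops to a single bond. C1-N2, drawn triple on the left, is drawn double on the right. In the product, C1 has bromine, N2 and N4 as its partners. N4 has three carbon partners: C1, C3 and a carbon of the aryl ring. C3 is a stereocentre with methyl, hydrogen, O5 and N4 around it, and the drawing gives it one configuration.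

One set of geometries, optimised at B3LYP-D3(BJ)/def2-SVP, serves both levels; a reaction energy is the difference between the separate, relaxed molecules of the two sides; electronic energies in the gas phase are used throughout. From M06-2X/def2-TZVP to ωB97M-V/def2-TZVP this step's reaction energy goes from -46.3 kcal/mol to -49.4 kcal/mol, a shift of -3.1 kcal/mol. Among the 74 steps counted for this class, the median shift is -2.8 kcal/mol, with eight of ten between -3.5 kcal/mol and -1.8 kcal/mol; among those counted, this step lies inside that span. With a further step of this class in hand, take 2.8 kcal/mol off the value at M06-2X/def2-TZVP, and the result estimates its reaction energy at ωB97M-V/def2-TZVP, give or take 1.0 kcal/mol (how far the span above reaches from its median); the margin is on the shift between the two levels alone, not on how accurate either level is. This step by the rule: -46.3 kcal/mol less 2.8 kcal/mol comes to -49.1 kcal/mol; the value computed at ωB97M-V/def2-TZVP is -49.4 kcal/mol, 0.3 kcal/mol away, inside the margin.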